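`C[Se:7]C1CCCC1.C[C:1](=[O:3])[O:6][OH:8]`

Notes on one step, so I can rebuild it from the drawing later.

Start with what sits where. Se7 has two groups on it, a methyl group and a cyclopentyl ring, and no oxygen yet. In the other partner, C1 carries a methyl group, O3 through a double bond and O6 through a single bond; O6 is joined to O8, and O8 carries H8, so O8 sits between O6 and H8. The whole thing as drawn: `C[Se:7]C1CCCC1.C[C:1](=[O:3])[O:6][OH:8]>>C[Se@:7](C1CCCC1)=[O:8].C[C:1]([OH:3])=[O:6]`. The step drawn here, read from left to right, is an oxidation of a selenide to the selenoxide by a peracid.

Compare the two sides atom by atom. Se7-O8 forms and O8-O6 breaks, so O8 ends up on Se7. O8-H8 breaks and H8-O3 forms, so H8 ends up on O3. In the drawing O3 and O6 swap roles on C1: C1-O3 drops to a single bond and O6-C1 rises to a double bond. On the right, Se7 carries O8 through a double bond beside its two carbon groups, and the acid carries the former H8 on O3.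

Before any numbers, two conventions. By bond order is meant the Wiberg bond order in the IAO basis. What follows is electronic energy at B3LYP-D3(BJ)/def2-SVP in the gas phase, with each barrier counted from the complex of the two partners, wherever nothing else is named.

Where does the transition state lie? The transition state is reached at 27% of the stretch of the path in which the bonds change. Four bonds to watch there: Se7-O8, O8-O6, O8-H8 and H8-O3. 27% of the way along the stretch of the path in which the bonds change, the electronic energy at B3LYP-D3(BJ)/def2-SVP in the gas phase lies 9.1 kcal/mol above the complex of the two partners; Se7-O8 measures 2.37 Å (bond order 0.36), H8-O3 measures 1.75 Å (0.11), O8-H8 measures 0.99 Å (0.75), O8-O6 measures 1.74 Å (0.60). The climb to the transition state comes out as a 9.1 kcal/mol barrier in electronic energy above the complex of the two partners at B3LYP-D3(BJ)/def2-SVP in the gas phase. Beside it stands a 16.6 kcal/mol barrier in electronic energy above the complex of the two partners at ωB97M-V/def2-TZVP//B3LYP-D3(BJ)/def2-SVP in the gas phase.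

How far along is the transition state by bond order? The four forming and breaking bonds have made 20% of their change in bond order at the transition state, on average: by that measure (under 40% early, over 60% late) it is early; where it lies on the way, in per cent of the stretch, is another measure. Which has moved further at the transition state, O8-O6 or O8-H8? At the transition state, O8-H8 is less advanced than O8-O6. And Se7-O8 against O8-H8 at the same point? At the transition state, O8-H8 is less advanced than Se7-O8.

Do the bonds change together or one after the other? Along the path O8-O6 changes before H8-O3, and along the path Se7-O8 changes before O8-H8. Along the path H8-O3 and O8-H8 change together. The path has a single stage.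

The atom to look at now is H8, between O8 and O3. 99% of the way along the stretch of the path in which the bonds change, the electronic energy at B3LYP-D3(BJ)/def2-SVP in the gas phase lies 17.5 kcal/mol below the complex of the two partners; Se7-O8 measures 1.76 Å (bond order 1.06), H8-O3 measures 1.10 Å (0.60), O8-H8 measures 1.46 Å (0.26), O8-O6 measures 2.39 Å (0.03). Careful: the point at 99% of that stretch is not the path's end: its energy stands 22.7 kcal/mol above the minimum at the product end of the path. The step carries a reaction energy of -40.2 kcal/mol in electronic energy between the minima at the two ends of the path at B3LYP-D3(BJ)/def2-SVP in the gas phase.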